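Faced with the structures `O(c1ccccc1)[C@:6]([O-:8])([NH2+:4][C@H]1[C@H](CC(N(Cc2cnccc2)[C@@H]1c1ccc(cc1)O)=O)c1cc(Br)ccc1)OC(C)(C)C.c1c[nH:10][c:3](cc1)=[O:2]>>O([C@@:6](Oc1ccccc1)([OH:8])[NH:4][C@H]1[C@H](CC(N([C@@H]1c1ccc(cc1)O)Cc1cccnc1)=O)c1cccc(Br)c1)C(C)(C)C.[OH:2][c:3]1[n:10]cccc1`, the forecaster pictured the pyridone sitting across the adduct, with H10 aimed at O8 and O2 taking H4 from N4. The drawing shows a proton relay through 2-pyridone which converts a zwitterionic tetrahedral adduct into the neutral form.

What can be read off the drawing? In the reactants, N4 bears H4 and a positive charge, O8 bears a negative charge, and both atoms are bonded to C6. In the pyridone, N10 bears H10 and C3 bears O2. In the products, O8-H10 and H4-O2 are new bonds, while N4-H4 and N10-H10 are lost. What has to be known beyond that? How high the saddle point stands, and where H10 sits between N10 and O8.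

The forecaster reasoned that an ammonium next to an alkoxide on one carbon would be very poorly stabilised. It argued that removing this charge separation should make the step strongly downhill, even after paying for the change of tautomer. The forecaster judged that strong contacts between the partners should preorganise both protons. The barrier should then come mainly from slight reorganisation of those contacts and from shifting the protons. For the position of H10, the forecaster judged the alkoxide to be the strongest base present and the pyridone's nitrogen hydrogen to be fairly acidic. It reasoned that H10 should therefore lead, with H4 following. The forecaster argued that a strongly exothermic step favoured an early position, but that the leading H10 should sit slightly beyond the midpoint toward O8. The forecaster inferred a stretched N10-H10 and a forming O8-H10 to match.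

The source of both geometries and energies is OrbMol v2 (a neural network potential). Barriers start from the reactant-side minimum, as gas-phase electronic energy; at the reactant end the molecules lie together as a single complex.

What is the energy balance between the two sides? The step comes with a reaction energy that comes to -3.4 kcal/mol between the path's two minima, with the products together as one complex. How high is the saddle point? The computation shows a barrier of 5.1 kcal/mol. The blind guess of 3.0 kcal/mol for the barrier came out 2.1 kcal/mol too low. One conformer and arrangement of the partners was followed, and a lower one may exist.

Where does H4 stand? Set side by side, the structures have N4-H4 at 1.05 Å in the path's first minimum and an N4-H4 distance of 1.34 Å at the transition state. For its bond to O2 they have H4-O2 at 1.18 Å in the transition state and an H4-O2 distance of 0.99 Å at the product end.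

Lengths alone leave open how much bonding each pair retains. Bond orders are of Wiberg's kind, computed with GFN2-xTB. Around H4 the saddle point has N4-H4 with a bond order of 0.39 at the transition state and H4-O2 with a bond order of 0.48. Around H10 it has N10-H10 with a bond order of 0.68 and O8-H10 with a bond order of 0.20. H4 is thus further along than H10, so the guess that H10 would lead did not hold. The carbon-oxygen bonds beside the two protons appear as C6-O8 with a bond order of 1.24 and O2-C3 with a bond order of 1.32.

That leaves the distances around H10, beginning with the bond to N10. The computed structures have N10-H10 at 1.04 Å at the reactant end of the path and an N10-H10 distance of 1.10 Å in the transition state. The guess of 1.30 Å for N10-H10 was 0.20 Å too long.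

And on the side of O8? The optimised structures have O8-H10 at 1.00 Å at the product end and an O8-H10 distance of 1.46 Å in the transition structure. The guess of 1.17 Å for O8-H10 ended up 0.29 Å too short. The potential stands in for ωB97M-V in def2-TZVPD. To match DFT on similar steps, the energy of the saddle point was lowered by three tenths of a kcal/mol. Zero-point energy is missing from the electronic energies, and a hydrogen moves in this step.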